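`C[C:3](C)([S@+:9]([CH2-:4])[C:1](F)(F)F)[CH3:8]`

Take the bonds that have to be made and broken, H8-C4, H8-C8 and C3-S9, and read them on the reaction as drawn: `C[C:3](C)([S@+:9]([CH2-:4])[C:1](F)(F)F)[CH3:8]>>F[C:1](F)(F)[S:9][CH3:4].C[C:3](C)=[CH2:8]`. The step drawn here, read from left to right, is an alpha',beta elimination of a free sulfonium ylide over five centres, the ylide carbon taking the beta hydrogen, giving an alkene and a sulfide.

What is the reactant? It is a sulfonium ylide, and S9 carries the formal positive charge with three carbons on it: C4, C1 and C3. C4 is a methylene carbon with the formal negative charge. C1 is the carbon of a trifluoromethyl group. C3 is the central carbon of a tert-butyl group: it bears two methyl groups and C8, the methyl carbon that carries H8. What changes? The H8-C8 bond breaks, H8-C4 forms, C3-S9 breaks, and C8-C3 rises to a double bond. And the saddle point? There, H8, C4, S9, C3 and C8 form a ring of five atoms, and C1 lies outside it. What do you get? The products are `[CH3:4][S:9][C:1](F)(F)F` and `[CH2:8]=[C:3](C)C`: S9 is neutral with C1 and C4 on it, C4 bears three hydrogens, the former H8 among them, and C8 is a methylene end of the alkene.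

The two barriers told here count from the reactant at its lowest located minimum; in this class one molecule passes through the saddle point; all at B3LYP-D3(BJ)/def2-SVP in the gas phase, the geometries and harmonic frequencies too. At absolute zero the vibrations still hold energy, the zero-point energy; its change up to the saddle point corrects the electronic barrier. The correction of -2.2 kcal/mol carries this step's electronic barrier, 10.7 kcal/mol, to the barrier with zero-point energy, 8.5 kcal/mol. Counted over 62 of the class's steps, the correction has a median of -2.2 kcal/mol; the middle four fifths reach from -2.4 kcal/mol to -1.9 kcal/mol; the step told here lies inside that range. The class's lesson for a further step: electronic barrier less 2.2 kcal/mol for the barrier with zero-point energy; a margin of 0.3 kcal/mol covered at least four in five counted steps. Here: 10.7 kcal/mol less 2.2 kcal/mol leaves 8.5 kcal/mol, against 8.5 kcal/mol computed: 0.0 kcal/mol apart, inside the margin. B3LYP-D3(BJ)/def2-SVP puts this step's electronic barrier too low: on the same geometries ωB97M-V/def2-TZVP gives 20.0 kcal/mol.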